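Which bonds change in the step `N#C[C:4]#[N+:1][O-:7].COc1ccc(S(=O)(=O)[C:3]#[N:6])cc1>>COc1ccc(S(=O)(=O)[c:3]2[o:7][n:1][c:4](C#N)[n:6]2)cc1`, how far have they come at its transition state, and how high is its barrier?

C4-N6 and O7-C3 are the two bonds that have to form. N1-O7, C4-N1 and N6-C3 all remain as ring bonds in the product, whose new ring holds five atoms: C3, O7, N1, C4 and N6. C4-N1 and N6-C3 are drawn as triple bonds on the left. As drawn, from left to right, this step is a 1,3-dipolar cycloaddition of a nitrile oxide to a cyano group. Partner A is `N#C[C:4]#[N+:1][O-:7]`, which bears N1, C4 and O7, and partner B is `COc1ccc(S(=O)(=O)[C:3]#[N:6])cc1`, which bears C3 and N6. C4 carries a further cyano group. C3 is bonded to the sulfur of the sulfonyl group, and the benzene ring on that sulfur also bears a methoxy group.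

Does the path pass through an intermediate, or do both new bonds arise in a single passage? Which of them changes ahead of the other? Along the path the bonds change in one stage. Along the path C4-N6 changes before O7-C3.

How close are the reacting atoms at the saddle point? They form a ring of five atoms there. The optimised structure has C4-N6 at 2.02 Å and O7-C3 at 2.24 Å at the transition state, with a single imaginary frequency of 424i cm-1.

How far has each bond come? By bond order is meant the Wiberg bond order in the IAO basis, by charge the IAO charge, at B3LYP-D3(BJ)/def2-SVP. On that measure the two new bonds show C4-N6 with a bond order of 0.32 at the transition state and O7-C3 with a bond order of 0.21. The bonds already drawn show N1-O7 with a bond order of 1.43, C4-N1 with a bond order of 2.00 and N6-C3 with a bond order of 2.61. On average the two forming bonds stand at 22% of their change in bond order, and this is an early transition state.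

Next come the energies. Unless something else is named, an energy here is an electronic energy at ωB97M-V/def2-TZVP on geometries from B3LYP-D3(BJ)/def2-SVP in the gas phase and a barrier is counted from the separated molecules. Which pair of frontier orbitals lies closer, the pair that sends electrons from partner A to partner B or the reverse pair? The gap from the HOMO of partner B to the LUMO of partner A at B3LYP-D3(BJ)/def2-SVP, 5.0 eV, is smaller than the gap from the HOMO of partner A to the LUMO of partner B at B3LYP-D3(BJ)/def2-SVP, 6.5 eV. What does it cost to bend each partner into its shape at the saddle point? The electronic distortion energy of partner A at B3LYP-D3(BJ)/def2-SVP in the gas phase, 22.8 kcal/mol, is larger than that of partner B, 2.6 kcal/mol. Against that cost stands an electronic interaction energy of -14.3 kcal/mol between the two distorted partners at the transition state at B3LYP-D3(BJ)/def2-SVP in the gas phase.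

How high, then, is the step? The calculation gives a barrier that comes to 13.8 kcal/mol above the separated molecules, in electronic energy at ωB97M-V/def2-TZVP//B3LYP-D3(BJ)/def2-SVP in the gas phase. And where does it end? In the calculation the step ends with a -59.3 kcal/mol reaction energy between the separate, relaxed molecules of the two sides, in electronic energy at ωB97M-V/def2-TZVP//B3LYP-D3(BJ)/def2-SVP in the gas phase.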